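`CC[S:8][O:3][CH2:5][C:7]#[C:2]C`

Look with me at what sits on the reacting atoms as drawn. S8 carries an ethyl group and is bonded to O3. O3 is bonded to C5, a methylene carbon, and C5 is attached to C7, one end of a carbon-carbon triple bond. The other end of that triple bond, C2, carries a methyl group. You can read the whole step from its labelled structures: `CC[S:8][O:3][CH2:5][C:7]#[C:2]C>>CC[S@:8]([C:2](C)=[C:7]=[CH2:5])=[O:3]`. As drawn, from left to right, this step is a [2,3]-sigmatropic rearrangement of a propargylic sulfenate to an allenyl sulfoxide.

What do you have on the left? An open chain with no ring anywhere: ethyl group, sulfur, oxygen, methylene carbon, then the triple bond capped by the methyl group. Sulfur has two single bonds, one to the ethyl group and one to O3. And what has to change? Take the bonds drawn as new or lost. C2-S8 forms, and sulfur is now bonded to the far end of the triple bond. C5-O3 breaks, and the methylene carbon parts from its oxygen. Three further bonds change their order. C7-C5 rises to a double bond. O3-S8 rises to a double bond. C2-C7 is a triple bond on the left and a double bond on the right. Which atoms take part? At the saddle point the reacting atoms S8, O3, C5, C7 and C2 form a ring of five atoms. What is new in the product? An allene unit runs from C2 through C7 to C5, with the methyl group and S8 on C2, and S8 is a sulfoxide sulfur, still bearing its ethyl group and drawn with one defined configuration.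

Counted from the reactant at its lowest located minimum: electronic energies, gas phase, geometries from B3LYP-D3(BJ)/def2-SVP throughout. Between B3LYP/def2-SVP and B3LYP-D3(BJ)/def2-SVP this step's barrier moves by -2.2 kcal/mol: from 25.4 kcal/mol to 23.2 kcal/mol. Among the 65 steps of its class computed alike the median move is -2.3 kcal/mol; between -4.0 kcal/mol and -0.8 kcal/mol lie eight of ten: this step lies inside that span. The barrier at B3LYP/def2-SVP with the class's median added came within 1.7 kcal/mol of the barrier at B3LYP-D3(BJ)/def2-SVP in eight of ten or more of these steps: allow for as much on a next step of the class. For this step too the sum came within the allowance: 23.1 kcal/mol, 0.1 kcal/mol from its barrier at B3LYP-D3(BJ)/def2-SVP; taken as it is, the barrier at B3LYP/def2-SVP misses that at B3LYP-D3(BJ)/def2-SVP by 2.2 kcal/mol; this step is one of the 65 steps counted.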